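Groups first. In the nitrile sulfide `C[C:6]#[N+:8][S-:1]`, C6 carries a methyl group, N8 sits between C6 and S1 with the formal positive charge, and S1 is the terminal atom with the formal negative charge. In the alkene `CCO[CH:5]=[C:4](C)C`, C5 carries an ethoxy group and one hydrogen, and C4 carries two methyl groups. The product is `CCO[C@@H:5]1[S:1][N:8]=[C:6](C)[C:4]1(C)C`. The step drawn here, read from left to right, is a 1,3-dipolar cycloaddition of a nitrile sulfide to an alkene. Two bonds form: C6-C4 joins the nitrile carbon to the dimethyl-substituted alkene carbon, and S1-C5 joins the sulfur to the ethoxy-bearing alkene carbon. C4-C5 drops to a single bond. C6-N8 is drawn as a triple bond in the reactant and as a double bond in the product, and the formal charges on N8 and S1 are absent from the product. The product's five-membered ring holds S1, N8, C6, C4 and C5. C5 is drawn as a stereocentre, with its configuration specified in the product. Every barrier is taken from the separated molecules; the level is B3LYP-D3(BJ)/def2-SVP throughout, and the kind of energy is electronic; nothing was optimised in a solvent model: the gas-phase geometries are kept, and the energy in such a model is computed on them as they are. In the gas phase this step's barrier is 5.3 kcal/mol; in a conductor-like polarizable continuum model of acetonitrile it is 8.3 kcal/mol; that makes a shift of +3.0 kcal/mol. Across the 570 steps counted in this class, a median shift of +2.6 kcal/mol is found, and a span of +1.7 kcal/mol to +4.4 kcal/mol for eight of ten; this step, itself counted, lies within that span. When a further step of the class is taken up, the barrier in the gas phase plus 2.6 kcal/mol serves as the estimate of the one in the conductor-like model of acetonitrile, in most cases within 1.8 kcal/mol, the span's greatest distance from the median; the margin is on the shift alone, not on how true the continuum model is; at 1.8 kcal/mol the margin is over half of the median's 2.6 kcal/mol: the rule says which way the barrier shifts rather than how far. Carried out on this step, the rule gives 5.3 kcal/mol plus 2.6 kcal/mol, that is 7.9 kcal/mol, while the conductor-like model of acetonitrile gives 8.3 kcal/mol, a distance of 0.4 kcal/mol, inside the margin; without the 2.6 kcal/mol of the rule the gap is 3.0 kcal/mol.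

How often such an estimate holds was counted on some computed cases of the class; for further cases it may hold less often.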